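Which bonds have to be made and broken in `CC(C)(c1cccc(Cl)c1)[C:7]#[CH:2].C[S:3][OH:9]>>CC(C)(c1cccc(Cl)c1)/[CH:7]=[CH:2]/[S@:3](C)=[O:9]`? C7-H9 and C2-S3 have to form, and O9-H9 has to break. C7-C2 is drawn triple on the left and double on the right, and S3-O9 is drawn single on the left and double on the right. As drawn, from left to right, this step is a syn addition of a sulfenic acid to an alkyne over five centres, giving the vinyl sulfoxide. Partner A is `[CH:2]#[C:7]C(C)(C)c1cccc(Cl)c1`, which bears C2 and C7, and partner B is `C[S:3][OH:9]`, which bears S3, H9 and O9.

Now the groups on the reacting atoms. C7 carries a quaternary carbon with two methyl groups and a chlorophenyl ring, whereas C2 carries one hydrogen and nothing else. S3 carries a methyl group and O9, and H9 sits on O9. So H9 has to pass from O9 to C7, and S3 has to attach to C2. Several things stay open from the drawing alone. Do these changes run in a single stage, or does one of them come apart from the others? How far has each bond come at the transition state? Which partner gives electrons? How high is the barrier, and where does the step end?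

Before any bond is judged, the yardstick needs naming: bond orders are Wiberg bond orders in the IAO basis and charges are IAO charges, at B3LYP-D3(BJ)/def2-SVP. On the shape of the path, along the path the bonds change in one stage, and along the path O9-H9 and C7-H9 change together.

What are the bond lengths at the transition state? The optimised structure has C7-H9 at 1.46 Å and C2-S3 at 2.35 Å and O9-H9 at 1.16 Å at the transition state. Those lengths mean little without the ends of the path to set them against. The path opens with O9-H9 at 0.97 Å at the reactant end of the path and closes with C7-H9 at 1.10 Å at the product end of the path and C2-S3 at 1.81 Å.

Bond orders give a second view of the same point. How far has each bond travelled? C7-H9 has covered 36% of the way to its product bond order at the transition state; C2-S3 has covered 47% of the way to its product bond order; O9-H9 has covered 37% of the way to its product bond order. At the transition state, O9-H9 and C7-H9 are about equally far along. Where between reactant and product does this point lie? The three forming and breaking bonds have made 40% of their change in bond order on average at the transition state, and this is an early transition state.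

A saddle point also has to be checked for its motion: which bonds are moving in it? The structure has a single imaginary frequency of 906i cm-1. Of the stretching of the three forming and breaking bonds in the imaginary mode, C7-H9 makes up 57%; of the stretching of the three forming and breaking bonds in the imaginary mode, O9-H9 makes up 43%; of the stretching of the three forming and breaking bonds in the imaginary mode, C2-S3 makes up 1%.

Which way does charge go? On the orbitals, the gap from the HOMO of partner A to the LUMO of partner B at B3LYP-D3(BJ)/def2-SVP, 6.6 eV, is larger than the gap from the HOMO of partner B to the LUMO of partner A at B3LYP-D3(BJ)/def2-SVP, 5.5 eV. In the structure itself, partner B has given up 0.18 e of charge at the transition state, and partner A has taken up 0.18 e of charge at the transition state. On the sulfur, the calculation pairs a charge of 0.32 e on S3 at the reactant end of the path with a charge of 0.64 e on S3 at the transition state.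

That leaves the energies. For these, the setting, unless another is named: electronic energy, ωB97M-V/def2-TZVP//B3LYP-D3(BJ)/def2-SVP, the gas phase, with a barrier measured from the separated molecules. The climb comes out as a barrier of 14.7 kcal/mol in electronic energy above the separated molecules at ωB97M-V/def2-TZVP//B3LYP-D3(BJ)/def2-SVP in the gas phase. The step ends with a -31.3 kcal/mol reaction energy in electronic energy between the separate, relaxed molecules of the two sides at ωB97M-V/def2-TZVP//B3LYP-D3(BJ)/def2-SVP in the gas phase.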